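What barrier does the step `[H]/[N:5]=[NH+:6]\[C-:7](N)O.[CH4:9]>>N[C:7](O)([NH:6][NH2:5])[CH3:9]` have in each of two kinds of calculation, and what does that tell us about a next step of its class? Sorted by what happens to the bonds, this step stands with steps that start from two molecules, from a public data set, recomputed alike, in which likewise a carbon-carbon bond forms, a hydrogen-nitrogen bond forms, a carbon-hydrogen bond breaks and a nitrogen-nitrogen double bond becomes a single bond. For the class it counts which bonds change and which of them share an atom, nothing else in the molecules; no member has more than 9 non-hydrogen atoms.

Sitting on C7 are an amino group and a hydroxy group, and C7 also carries the formal negative charge of the reactant that holds the nitrogen chain. Its third neighbour is N6, which bears one hydrogen and the formal positive charge. N6 is double-bonded to N5, the open end of the chain, and N5 bears one hydrogen. The partner is methane: C9 bears four hydrogens and no other group, and H9 is the one of them that takes part. Two bonds form and one breaks. C7-C9 forms between the negatively charged carbon and the carbon of methane. C9-H9 breaks, and N5-H9 forms at the open end of the chain. In the product, C7 is a saturated carbon with a new methyl group, N5 is a nitrogen with two hydrogens, and all formal charges are gone.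

Gas phase, electronic energies, barriers from the separated molecules; the geometries come from B3LYP-D3(BJ)/def2-SVP. 27.1 kcal/mol at B3LYP-D3(BJ)/def2-SVP, 28.4 kcal/mol at ωB97M-V/def2-TZVP: this step's barrier moves by +1.3 kcal/mol between the two. Of its class 44 steps are computed alike: for them that move has a median of +2.3 kcal/mol, and eight of ten lie between +0.8 kcal/mol and +4.4 kcal/mol: this step lies inside that span. The barrier at B3LYP-D3(BJ)/def2-SVP with the class's median added came within 2.1 kcal/mol of the barrier at ωB97M-V/def2-TZVP in eight of ten or more of these steps: allow for as much on a next step of the class. Two distances for this step: 1.3 kcal/mol between its barriers at B3LYP-D3(BJ)/def2-SVP and at ωB97M-V/def2-TZVP as they stand, 1.0 kcal/mol once the median is added (29.4 kcal/mol): the latter is within the allowance. This step is itself among the 44 steps counted.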